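Can you take me through this step from its two structures, atom by atom, and tell me what to keep in mind for the next one like it?

Gladly, and we begin with the groups that sit on the reacting atoms in the reaction as drawn: `C[SiH:8](C)[CH2:4][C:5](c1ncco1)=[O:2]>>C[SiH:8](C)[O:2][C:5](c1ncco1)=[CH2:4]`.

As drawn, from left to right, this step is a 1,3-shift of a silyl group from carbon to oxygen.

On the left stands a ketone. C5 carries O2 by a double bond, and its other two partners are C4 and a five-membered ring with one nitrogen and one oxygen. That ring is joined to C5 through its carbon between the nitrogen and the oxygen. C4 is a methylene carbon, bonded to C5 and to Si8. Besides C4, Si8 bears two methyl groups and one hydrogen.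

On the right stands an isomer of that ketone, a silyl enol ether, with O2 as the bridge between C5 and Si8. Si8-O2 is the new bond, and Si8-C4 is gone. C4-C5 rises to a double bond, which leaves C4 as a methylene end, and C5-O2 drops to a single bond.

Both levels are run on one set of geometries, from B3LYP-D3(BJ)/def2-SVP; electronic energies in the gas phase are used throughout; reaction energies are differences between the reactant and the product, each at its lowest located minimum. This step's reaction energy reads -8.5 kcal/mol at B3LYP-D3(BJ)/def2-SVP and -9.9 kcal/mol at B3LYP-D3(BJ)/def2-TZVP; that is a shift of -1.4 kcal/mol. Among the 203 steps counted for this class, shifts run from -3.3 kcal/mol to -1.8 kcal/mol in eight cases of ten, with a median of -2.5 kcal/mol; this step is among those counted and lies over that span. For a further step of this class, the estimate of the reaction energy at B3LYP-D3(BJ)/def2-TZVP is the value at B3LYP-D3(BJ)/def2-SVP less 2.5 kcal/mol, give or take 0.8 kcal/mol, as far as that span reaches from the median; what the margin covers is the shift's spread among the counted steps, not the error of either level. This step by the rule: -8.5 kcal/mol less 2.5 kcal/mol comes to -11.0 kcal/mol; the value computed at B3LYP-D3(BJ)/def2-TZVP is -9.9 kcal/mol, 1.1 kcal/mol away, outside the margin.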